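`ClC[C:7](CCl)=[O+:2][O-:4].N#Cc1cccc(C[OH:6])c1`

Structures first. On the left I have a carbon, C7, with two chloromethyl groups on it and a double bond to O2. O2 carries a formal plus charge. O4 is bonded to O2 and carries a formal minus charge. The partner is an alcohol. O6 carries H6 and stands on a methylene group, and that methylene is attached to a benzene ring with a cyano group in the meta position. Here is the whole step as drawn: `ClC[C:7](CCl)=[O+:2][O-:4].N#Cc1cccc(C[OH:6])c1>>N#Cc1cccc(C[O:6][C:7](CCl)(CCl)[O:2][OH:4])c1`

As drawn, from left to right, this step is an addition of the O-H bond of a single water or alcohol molecule across a carbonyl oxide, computed in the gas phase.

Now I read the changes off the two sides. O6 ends up bonded to C7, so C7-O6 forms. H6 leaves O6, so O6-H6 breaks. H6 ends up on O4, so O4-H6 forms. C7-O2 drops to a single bond. Both formal charges are gone in the drawn product, and C7 ends with four single bonds: to O6, to O2 and to the two chloromethyl carbons. Two bonds form and one breaks. That is my list, and I stick to it.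

Before any number I fix my terms. Unless something else is named, an energy here is an electronic energy at B3LYP-D3(BJ)/def2-SVP in the gas phase and a barrier is counted from the complex of the two partners. The charges are IAO charges and the bond orders are of Wiberg's kind, in the IAO basis.

I start at the reactant end of the path and keep my eye on C7-O6, O4-H6 and O6-H6. 1% of the way along the stretch of the path in which the bonds change, the electronic energy at B3LYP-D3(BJ)/def2-SVP in the gas phase lies 6.2 kcal/mol above the complex of the two partners; C7-O6 measures 2.40 Å (bond order 0.09), O4-H6 measures 1.71 Å (0.14), O6-H6 measures 1.00 Å (0.73).

How high is the barrier for this passage of H6 from O6 to O4? The calculation gives a barrier of 8.6 kcal/mol at B3LYP-D3(BJ)/def2-SVP in the gas phase, in electronic energy, above the complex of the two partners. Beside it stands a barrier of 7.8 kcal/mol at ωB97M-V/def2-TZVP//B3LYP-D3(BJ)/def2-SVP in the gas phase, in electronic energy, above the complex of the two partners.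

Where on the path does the transition state for this passage of H6 lie? The transition state is reached at 33% of the stretch of the path in which the bonds change.

How far have C7-O6, O4-H6 and O6-H6 come there in bond order? At the transition state the three forming and breaking bonds stand, on average, at 27% of their change in bond order; under 40% counts as early and over 60% as late, so it is early; the per cent of the stretch measures something else, the place on the way.

Do O4-H6 and O6-H6 change one after the other, or at once? Along the path O4-H6 and O6-H6 change together.

And where do O4-H6 and O6-H6 stand relative to each other at the transition state? O4-H6 and O6-H6 are about equally far along at the transition state.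

Where along the path does C7-O6 make its change? C7-O6 has made half of its change by 44% of the stretch of the path in which the bonds change.

Now I read C7-O6, O4-H6 and O6-H6 once more, on the far side of the transition state. 73% of the way along the stretch of the path in which the bonds change, the electronic energy at B3LYP-D3(BJ)/def2-SVP in the gas phase lies 13.6 kcal/mol below the complex of the two partners; C7-O6 measures 1.67 Å (bond order 0.76), O4-H6 measures 0.99 Å (0.75), O6-H6 measures 1.65 Å (0.12).

The point at 73% of that stretch is not the path's end: its energy stands 15.7 kcal/mol above the minimum at the product end of the path. The step has a reaction energy of -29.3 kcal/mol at B3LYP-D3(BJ)/def2-SVP in the gas phase, in electronic energy, between the minima at the two ends of the path.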